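Which number is "the barrier" of this reaction, when I see several quoted for one saddle point?

Let us start from the molecules, before any energy comes in. The ring of `C[c:7]1[n:10][n:6][cH:3][n:4][n:9]1` holds six atoms, four of them nitrogen. C7 carries a methyl group and C3 carries a hydrogen. Each of these two ring carbons has nitrogen on both sides: N9 and N10 beside C7, N4 and N6 beside C3. In `[CH2:1]=[CH:8]OC(=O)OC`, C8 carries the oxygen of the carbonate group, and C1 is a methylene end. Two bonds form, C7-C1 and C3-C8, and they bridge the ring across its two carbons. C1-C8 drops to a single bond. N9-N4 rises to a double bond, and so does N10-N6, which gives `COC(=O)O[C@@H]1C[C@]2(C)N=N[C@H]1N=N2`.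

Your question now comes apart into three. How high is the saddle point between these molecules and that product? In which kind of energy? Counted from where?

We need a common footing for the answer. The level is ωB97M-V/def2-TZVP//B3LYP-D3(BJ)/def2-SVP in the gas phase and the energies are given in electronic energy, unless something else is named; a barrier is counted from the separated molecules. On that footing the step has a barrier in electronic energy above the separated molecules at ωB97M-V/def2-TZVP//B3LYP-D3(BJ)/def2-SVP in the gas phase that comes to 14.8 kcal/mol.

Now go through the kinds of energy one at a time. Zero-point energy is the vibrational energy that every molecule keeps even at absolute zero. Once it is included, the step has a barrier in electronic energy with zero-point energy above the separated molecules at ωB97M-V/def2-TZVP//B3LYP-D3(BJ)/def2-SVP in the gas phase that comes to 16.7 kcal/mol. Enthalpy comes next, with a barrier in enthalpy above the separated molecules at ωB97M-V/def2-TZVP//B3LYP-D3(BJ)/def2-SVP in the gas phase that comes to 15.6 kcal/mol. Then comes free energy, where the calculation has a barrier in free energy (harmonic, 1 atm) above the separated molecules at ωB97M-V/def2-TZVP//B3LYP-D3(BJ)/def2-SVP in the gas phase that comes to 30.9 kcal/mol. Treating the low vibrational modes in another way gives a barrier in free energy (low modes after Grimme, 1 atm) above the separated molecules at ωB97M-V/def2-TZVP//B3LYP-D3(BJ)/def2-SVP in the gas phase that comes to 31.2 kcal/mol. The other standard state gives a barrier in free energy (harmonic, 1 M) above the separated molecules at ωB97M-V/def2-TZVP//B3LYP-D3(BJ)/def2-SVP in the gas phase that comes to 29.0 kcal/mol. With both choices made, the step has a barrier in free energy (low modes after Grimme, 1 M) above the separated molecules at ωB97M-V/def2-TZVP//B3LYP-D3(BJ)/def2-SVP in the gas phase that comes to 29.3 kcal/mol.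

That leaves the starting point of the count. Two partners can also meet in a complex, and that complex offers a second zero. Counted from there, the step has a barrier in electronic energy above the complex of the two partners at ωB97M-V/def2-TZVP//B3LYP-D3(BJ)/def2-SVP in the gas phase that comes to 20.9 kcal/mol. In free energy, the same zero gives a barrier in free energy (harmonic, 1 atm) above the complex of the two partners at ωB97M-V/def2-TZVP//B3LYP-D3(BJ)/def2-SVP in the gas phase that comes to 26.2 kcal/mol. Counted from the complex of the two partners the barrier in electronic energy at B3LYP-D3(BJ)/def2-SVP in the gas phase is 8.2 kcal/mol higher than counted from the separated molecules. Keep basis-set superposition in mind: with a double-zeta basis, partners that sit close use each other's basis functions, so the complex and the saddle point both come out a few kcal/mol too low relative to the separated molecules.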